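`Br[C:8]([CH:1]=[CH2:4])=[CH2:2].C/[N:7]=[CH:6]/c1cccnc1`

Look at the ring of six atoms, C2, C8, C1, C4, N7 and C6, in the reaction in front of you: `Br[C:8]([CH:1]=[CH2:4])=[CH2:2].C/[N:7]=[CH:6]/c1cccnc1>>C[N:7]1[CH2:4][CH:1]=[C:8](Br)[CH2:2][C@@H:6]1c1cccnc1`. Which bonds change inside that ring? Two bonds form, C2-C6 and C4-N7. C6-N7 drops to a single bond, C2-C8 drops to a single bond, C1-C4 drops to a single bond, and C8-C1 rises to a double bond. The bromine stays on C8, the methyl group stays on N7, and the pyridine ring stays on C6. The transition state is endo.

The step drawn here, read from left to right, is a hetero-Diels-Alder reaction of a diene with a heterodienophile.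

Now the questions for you. How high is the barrier of this step? And when you say "the barrier", which number do you mean? One saddle point can carry several figures, all correct, and each belongs to a kind of energy. Start from the bare electronic energy.

The setting, unless another is named: electronic energy, ωB97M-V/def2-TZVP//B3LYP-D3(BJ)/def2-SVP, the gas phase, with a barrier measured from the separated molecules. What does this setting give? The calculation finds a barrier that comes to 22.3 kcal/mol above the separated molecules, in electronic energy at ωB97M-V/def2-TZVP//B3LYP-D3(BJ)/def2-SVP in the gas phase. What comes with zero-point energy? You arrive at a barrier that comes to 24.0 kcal/mol above the separated molecules, in electronic energy with zero-point energy at ωB97M-V/def2-TZVP//B3LYP-D3(BJ)/def2-SVP in the gas phase. Now take enthalpy: the saddle point shows a barrier that comes to 23.3 kcal/mol above the separated molecules, in enthalpy at ωB97M-V/def2-TZVP//B3LYP-D3(BJ)/def2-SVP in the gas phase. Free energy is next, and the harmonic treatment brings a barrier that comes to 37.9 kcal/mol above the separated molecules, in free energy (harmonic, 1 atm) at ωB97M-V/def2-TZVP//B3LYP-D3(BJ)/def2-SVP in the gas phase.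

What about the softest vibrations? The treatment of low modes after Grimme places the entropy of each vibration between that of a harmonic oscillator and that of a free rotor, the softer the vibration the closer to the rotor, while zero-point energy and enthalpy stay harmonic. With that treatment you reach a barrier that comes to 38.6 kcal/mol above the separated molecules, in free energy (low modes after Grimme, 1 atm) at ωB97M-V/def2-TZVP//B3LYP-D3(BJ)/def2-SVP in the gas phase.

And the standard state? The harmonic treatment there gives a barrier that comes to 36.0 kcal/mol above the separated molecules, in free energy (harmonic, 1 M) at ωB97M-V/def2-TZVP//B3LYP-D3(BJ)/def2-SVP in the gas phase. The treatment after Grimme gives a barrier that comes to 36.7 kcal/mol above the separated molecules, in free energy (low modes after Grimme, 1 M) at ωB97M-V/def2-TZVP//B3LYP-D3(BJ)/def2-SVP in the gas phase.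

Where does the step lead? The product is `C[N:7]1[CH2:4][CH:1]=[C:8](Br)[CH2:2][C@@H:6]1c1cccnc1`, with the bromine on C8 and C8-C1 as the double bond of its ring. The step has a reaction energy of -29.3 kcal/mol between the minima at the two ends of the path, in electronic energy at ωB97M-V/def2-TZVP//B3LYP-D3(BJ)/def2-SVP in the gas phase. The calculation also gives a reaction energy of -27.1 kcal/mol between the minima at the two ends of the path, in electronic energy at B3LYP-D3(BJ)/def2-SVP in the gas phase.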